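Student: In `C[C:8](C)=[O+:2][O-:4].CCOC(=O)C[SH:6]>>CCOC(=O)C[S:6][C:8](C)(C)[O:2][OH:4]`, what does the transition state look like, and how high does it stand?

Tutor: Begin with the drawing. As drawn, from left to right, this step is an addition of the S-H bond of a single thiol molecule across a carbonyl oxide, computed in the gas phase. Partner A is `C[C:8](C)=[O+:2][O-:4]`, which bears O2, O4 and C8, and partner B is `CCOC(=O)C[SH:6]`, which bears S6 and H6.

What has to change? On the left, C8 carries two methyl groups and a double bond to O2. O2 bears the formal positive charge, and O4, bound to O2, bears the negative one. In partner B, S6 holds H6 and is attached to a methylene group, which stands next to the ester group. On the right, S6 is bound to C8, and the former H6 sits on O4, at the end of the chain C8, O2, O4. Reading the two sides against each other, two bonds form, C8-S6 and O4-H6, and one breaks, S6-H6, while C8-O2 drops to a single bond.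

Several questions now stand open. Do these changes happen in one stage, or does an intermediate come between them? What does the saddle point look like? What does the climb cost, and where does the step end?

Take the path itself. The path runs in one stage. The saddle point shows lengths of 2.95 Å for C8-S6 and 1.34 Å for O4-H6 and 1.55 Å for S6-H6 at the transition state. To place these lengths, the bond that breaks starts from S6-H6 at 1.39 Å at the reactant end of the path. The two new bonds finish with C8-S6 at 1.89 Å at the product end of the path and O4-H6 at 0.98 Å.

Now we need a measure of progress, and charges are IAO charges and bond orders are Wiberg bond orders in the IAO basis, at B3LYP-D3(BJ)/def2-SVP. How far has each bond come? The saddle point has a C8-S6 bond order of 0.15 at the transition state, an O4-H6 bond order of 0.34 and an S6-H6 bond order of 0.61. As a share of the whole change, C8-S6 stands at 16% of its change in bond order. Likewise, O4-H6 stands at 33% of its change in bond order, and S6-H6 stands at 31% of its change in bond order. What about the two bonds that share H6? Along the path O4-H6 and S6-H6 change together, and at the transition state, O4-H6 and S6-H6 are about equally far along. Where does this point lie between the two ends? On average the three forming and breaking bonds stand at 26% of their change in bond order at the transition state, and this is an early transition state.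

Now the energy. Here, unless something else is named, barriers are counted from the complex of the two partners and given in electronic energy, in the gas phase, at ωB97M-V/def2-TZVP//B3LYP-D3(BJ)/def2-SVP. For this step, the calculation arrives at a barrier that comes to 7.7 kcal/mol above the complex of the two partners, in electronic energy at ωB97M-V/def2-TZVP//B3LYP-D3(BJ)/def2-SVP in the gas phase.

Each partner also has to be bent into its shape at the saddle point, so what does that cost? The electronic distortion energy of partner A at B3LYP-D3(BJ)/def2-SVP in the gas phase, 7.5 kcal/mol, is smaller than that of partner B, 12.4 kcal/mol. Once bent, the two meet with an electronic interaction energy of -30.8 kcal/mol between the two distorted partners at the transition state at B3LYP-D3(BJ)/def2-SVP in the gas phase.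

And where does the step end? It ends with a -30.2 kcal/mol reaction energy between the minima at the two ends of the path, in electronic energy at ωB97M-V/def2-TZVP//B3LYP-D3(BJ)/def2-SVP in the gas phase.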